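`c1c(cc(Cl)cc1Cl)S(=O)([N:8]1[CH2:1][CH2:2][N:4]([CH2:3][CH2:5]1)[C:6](=O)[C@@H:7](c1ccc(cc1)C(F)(F)F)C)=O`

We begin with the ring that moves, the six-membered ring C2-C1-N8-C5-C3-N4, and we draw the whole molecule around it.

`c1c(cc(Cl)cc1Cl)S(=O)([N:8]1[CH2:1][CH2:2][N:4]([CH2:3][CH2:5]1)[C:6](=O)[C@@H:7](c1ccc(cc1)C(F)(F)F)C)=O`

At N4 the ring carries the carbonyl carbon C6, which leads on to C7, and C7 holds a methyl group and a phenyl ring with a trifluoromethyl group at its para position. At N8 the ring carries a sulfonyl group, and on that sulfur sits a phenyl ring with chlorine atoms at both meta positions. The motion is a piperazine ring leaving its chair. We keep our eyes on N4 and N8 as the ring travels. A neural network potential named OrbMol v2 gave both energies and geometries.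

The forecaster read both nitrogens as deactivated: N4 as an essentially flat amide nitrogen sharing its lone pair with the carbonyl at C6, and N8, under the arylsulfonyl group, as flattened too but still somewhat pyramidal and softer than N4. Those near-planar ring atoms, the forecaster reasoned, cut the torsional cost around them, and eclipsing about the bonds to nitrogen came cheaper than in an all-carbon ring, with no hydrogens on nitrogen to clash. The barrier was therefore placed a little below that of cyclohexane, though not dramatically, as the carbon-carbon bonds C1-C2 and C3-C5 still had to pass through near-eclipsed arrangements. The amide plane was thought to press C7 and the carbonyl oxygen against the methylenes C2 and C3, and twisting promised some relief, which tipped the balance slightly toward the non-chair form. The sulfonyl group, liking an equatorial-like position, was judged to lose little in a twist form, as flattened N8 let it tilt. A folded twist form might gain a small dispersion contact between the remote aryl rings, but the forecaster did not count on that much, and settled on a twist-boat a little less unfavourable than in cyclohexane.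

The potential was fitted to ωB97M-V/def2-TZVPD. What does the ring do? The two minima are a chair and a boat-like form. What happens at the nitrogens along the way? In the chair the sum of the three bond angles at N8 is about 350°, at the transition state 357°, in the boat-like form about 350°. The sum of the three bond angles at N4 moves from about 355° through 359° at the transition state to about 360°. The twist about C6-N4 (zero when flat) measures about 0° in the transition structure. The measure is gas-phase electronic energy, from the starting form. This ring crosses a 9.6 kcal/mol barrier. The barrier rests on a single starting conformer. On the barrier the forecaster offered 9.0 kcal/mol, which is 0.6 kcal/mol too low. Counted from the start, the final form is 3.2 kcal/mol higher. For end minus start the forecast stood at 4.5 kcal/mol, 1.3 kcal/mol too high. We also note a return barrier of 6.4 kcal/mol. This is the first leg of a ring inversion; the way on to the other chair was not computed.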